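`C/[C:7](N)=[C:6](\N)[C:8](N)=[C:4](N)N`

Four atoms make the ring at the saddle point: C7, C6, C8 and C4, and every bond that changes lies inside it. The step as drawn: `C/[C:7](N)=[C:6](\N)[C:8](N)=[C:4](N)N>>C[C@:7]1(N)[C:4](N)(N)[C:8](N)=[C:6]1N`.

Reading the left side: an open chain runs through C7, C6, C8 and C4, with C7 double-bonded to C6, C6 singly bonded to C8, and C8 double-bonded to C4. C7 carries a methyl group and an amino group, C6 and C8 carry one amino group each, and C4 carries two amino groups. Reading the right side: C4 and C7 are joined, and the chain has closed into a four-membered ring. C4-C7 forms. C8-C4 drops to a single bond, C6-C7 drops to a single bond, and C8-C6 rises to a double bond. That makes one new bond and no bond broken, and C4 and C7 each end up with four single bonds.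

The saddle point and the minima on both sides were optimised at B3LYP-D3(BJ)/def2-SVP, in the gas phase. M06-2X/def2-TZVP and ωB97M-V/def2-TZVP are single points on those geometries, with nothing reoptimised. Open for me: how high is the climb to this saddle point? How far does that number differ from one level to the next? And how much energy separates the open chain from the ring at each level?

Convention for everything below: unless something else is named, an energy here is an electronic energy at B3LYP-D3(BJ)/def2-SVP in the gas phase, and a barrier is counted from the minimum at the reactant end of the path. Shifts go in my notes ahead of the barriers, one level at a time. In electronic energy in the gas phase, the change from B3LYP-D3(BJ)/def2-SVP to M06-2X/def2-TZVP//B3LYP-D3(BJ)/def2-SVP moves the barrier, counted from the minimum at the reactant end of the path, by 1.0 kcal/mol, which counts as about the same. The remaining level gets the same treatment. In electronic energy in the gas phase, the change from B3LYP-D3(BJ)/def2-SVP to ωB97M-V/def2-TZVP//B3LYP-D3(BJ)/def2-SVP moves the barrier, counted from the minimum at the reactant end of the path, by 0.5 kcal/mol, which counts as about the same. Only now the barriers themselves, for closing C4-C7. Keeping the structures of the saddle point and of the minima on both sides as B3LYP-D3(BJ)/def2-SVP gave them, the barrier in electronic energy above the minimum at the reactant end of the path in the gas phase is 47.9 kcal/mol at B3LYP-D3(BJ)/def2-SVP, 48.9 kcal/mol at M06-2X/def2-TZVP and 47.4 kcal/mol at ωB97M-V/def2-TZVP.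

Last item for later: the open chain against the ring. The closure carries a 17.9 kcal/mol reaction energy in electronic energy between the minima at the two ends of the path at B3LYP-D3(BJ)/def2-SVP in the gas phase. Next in line stands a 13.9 kcal/mol reaction energy in electronic energy between the minima at the two ends of the path at M06-2X/def2-TZVP//B3LYP-D3(BJ)/def2-SVP in the gas phase. And the list closes with an 11.2 kcal/mol reaction energy in electronic energy between the minima at the two ends of the path at ωB97M-V/def2-TZVP//B3LYP-D3(BJ)/def2-SVP in the gas phase.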